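`COC(=O)CC[CH2:3][N+:5]#[C-:2]`

C3-C2 forms. C3-N5 breaks. The reaction as drawn is `COC(=O)CC[CH2:3][N+:5]#[C-:2]>>COC(=O)CC[CH2:3][C:2]#[N:5]`. As drawn, from left to right, this step is a rearrangement of an isocyanide to a nitrile.

The reactant is the methyl ester of a straight four-carbon acid whose terminal carbon, C3, carries the isocyano group. C3 is a methylene carbon with two hydrogens, and two further methylene groups link it to the carbonyl carbon of the ester. Nitrogen is the atom bonded to C3: N5 stands between C3 and C2, carries a formal positive charge, and is joined to C2 by a triple bond. C2 is the terminal atom of the molecule; it bears a formal negative charge, no hydrogen and no other substituent. Three atoms take part in the change: the methylene carbon and the two atoms of the isocyano group. The two bonds that change are both single bonds at C3, and N5 and C2 are joined by a triple bond on both sides of the arrow. The two hydrogens on C3 stay in place. The ester group, with its methoxy end, and the two further methylene groups are drawn identically on both sides. Neither molecule holds a ring, and the two molecules are isomers. In the product, the new bond C3-C2 places C2 between C3 and N5: C2 now bears C3 and N5, N5 is the terminal atom, neither atom carries a formal charge, and C3 carries a cyano group.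

On geometries from B3LYP-D3(BJ)/def2-SVP throughout: electronic energies in the gas phase, with barriers from the reactant at its lowest located minimum. At B3LYP/def2-SVP this step's barrier is 43.2 kcal/mol, at B3LYP-D3(BJ)/def2-SVP 43.0 kcal/mol: a move by -0.2 kcal/mol. Over 192 steps of the class, computed alike, that change has a median of +0.2 kcal/mol; its middle eight tenths run from -0.1 kcal/mol to +0.4 kcal/mol: this step lies under the lower end of that span. The class's median move, +0.2 kcal/mol, is small: what counts on a next step of this class computed alike is the allowance: the barrier at B3LYP/def2-SVP with the median added came within 0.3 kcal/mol of the barrier at B3LYP-D3(BJ)/def2-SVP in eight of ten or more of these steps. For this step the sum is 43.4 kcal/mol and the barrier at B3LYP-D3(BJ)/def2-SVP 43.0 kcal/mol: 0.4 kcal/mol apart, outside the allowance.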